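I start with the drawing: `CCC(=O)[N-:6][N+:4](C)=[CH2:8].CC(=O)[C:1]#[CH:3]>>CCC(=O)[N:6]1[N:4](C)[CH2:8][C:1](C(C)=O)=[CH:3]1`. On the left, N6 carries the formal negative charge and is bonded to the carbonyl carbon of a propanoyl group. N4 carries the formal positive charge and a methyl group, and it is double-bonded to C8, a methylene end. In the alkyne, C1 bears an acetyl group, and C3 is the terminal carbon with its hydrogen. Now I pair the ends. C8 meets C1, and N6 meets C3. Two bonds form: C8-C1 and N6-C3. C8-N4 is drawn double on the left and single on the right. C1-C3 is drawn triple on the left and double on the right. N4 and N6 stay bonded to each other, so the product is a ring of five atoms.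

The step drawn here, read from left to right, is a 1,3-dipolar cycloaddition of an azomethine imine to an alkyne.

I fix the structures now. The saddle point and the minima on both sides were optimised at B3LYP-D3(BJ)/def2-SVP, and every other level I take up is a single point on those structures. Two questions are open. How high is the barrier, and how far does that number differ from level to level?

Here the level is B3LYP-D3(BJ)/def2-SVP in the gas phase, energies are told in electronic energy and a barrier is measured from the separated molecules, save where something else is named. I take the barrier now. The calculation finds a 2.8 kcal/mol barrier in electronic energy above the separated molecules at B3LYP-D3(BJ)/def2-SVP in the gas phase. And the whole step? It comes out with a -73.5 kcal/mol reaction energy in electronic energy between the separate, relaxed molecules of the two sides at B3LYP-D3(BJ)/def2-SVP in the gas phase.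

Now I change one thing at a time. I keep the basis set and go to B3LYP/def2-SVP. Here the step has an 11.1 kcal/mol barrier in electronic energy above the separated molecules at B3LYP/def2-SVP//B3LYP-D3(BJ)/def2-SVP in the gas phase. Its two sides stand at a -65.8 kcal/mol reaction energy in electronic energy between the separate, relaxed molecules of the two sides at B3LYP/def2-SVP//B3LYP-D3(BJ)/def2-SVP in the gas phase. Going from B3LYP-D3(BJ)/def2-SVP to B3LYP/def2-SVP//B3LYP-D3(BJ)/def2-SVP, in electronic energy in the gas phase, raises the barrier, counted from the separated molecules, by 8.3 kcal/mol.

Next I swap the basis set alone and take B3LYP-D3(BJ)/6-31G(d). The step now shows a 2.5 kcal/mol barrier in electronic energy above the separated molecules at B3LYP-D3(BJ)/6-31G(d)//B3LYP-D3(BJ)/def2-SVP in the gas phase. Its two sides stand at a -73.3 kcal/mol reaction energy in electronic energy between the separate, relaxed molecules of the two sides at B3LYP-D3(BJ)/6-31G(d)//B3LYP-D3(BJ)/def2-SVP in the gas phase. Going from B3LYP-D3(BJ)/def2-SVP to B3LYP-D3(BJ)/6-31G(d)//B3LYP-D3(BJ)/def2-SVP, in electronic energy in the gas phase, moves the barrier, counted from the separated molecules, by 0.3 kcal/mol: the two values count as about the same.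

I take PBE0-D3(BJ)/def2-TZVP as the final level, with another functional and another basis set. The saddle point now comes with a 4.0 kcal/mol barrier in electronic energy above the separated molecules at PBE0-D3(BJ)/def2-TZVP//B3LYP-D3(BJ)/def2-SVP in the gas phase. For the two sides I get a -76.0 kcal/mol reaction energy in electronic energy between the separate, relaxed molecules of the two sides at PBE0-D3(BJ)/def2-TZVP//B3LYP-D3(BJ)/def2-SVP in the gas phase. Going from B3LYP-D3(BJ)/def2-SVP to PBE0-D3(BJ)/def2-TZVP//B3LYP-D3(BJ)/def2-SVP, in electronic energy in the gas phase, raises the barrier, counted from the separated molecules, by 1.2 kcal/mol. Outside that comparison, ωB97M-V/def2-TZVP, which benchmarks usually find more accurate, gives this step a barrier of 7.6 kcal/mol and a reaction energy of -71.3 kcal/mol on the same geometries.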